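The trifluoroacetyl member: `C/[N:4]=[N+:6](\C)[N-:1]C(=O)C(F)(F)F.C1CC1[CH:3]=[CH2:8]>>C[N:4]1[N:6](C)[N:1](C(=O)C(F)(F)F)[CH2:8][C@@H:3]1C1CC1`

The acetyl member: `CC(=O)[N-:1]/[N+:6](C)=[N:4]/C.C1CC1[CH:3]=[CH2:8]>>CC(=O)[N:1]1[N:6](C)[N:4](C)[C@@H:3](C2CC2)[CH2:8]1`

The two reactions drawn here belong to one class: read from left to right, each is a 1,3-dipolar cycloaddition of an azimine to an alkene.

One change separates the trifluoroacetyl member from the acetyl member: the acyl group on N1 is trifluoroacetyl in one and acetyl in the other, with three fluorines swapped for three hydrogens on the carbon beyond the carbonyl. Note the position. The acyl group sits directly on N1, a terminal atom of the azimine and one end of a new bond, while the fluorines or hydrogens lie further off. Everything else in the two drawings is identical.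

The azimine in each member is a chain of three nitrogens. N4 bears a methyl group and is double-bonded to N6; N6 bears a methyl group and the formal plus charge; N1 bears the acyl group and the formal minus charge. The partner is the same in both: an alkene with a cyclopropyl group on C3 and a methylene end, C8.

Two bonds form, N4-C3 and N1-C8, and no bond breaks outright. N4-N6 drops to a single bond, C3-C8 drops to a single bond, and the drawn products carry no formal charges.

Each product is a saturated five-membered ring of three nitrogens and two carbons, running N4, N6, N1, C8, C3. N4 and N6 keep their methyl groups and N1 keeps its acyl group. C3 is now a stereocentre carrying the intact cyclopropyl group, and C8 is a ring methylene.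

The numbers compared are electronic energies at B3LYP-D3(BJ)/def2-SVP; which barrier is the lower is said only for gaps over 1.0 kcal/mol; no structure is optimised anew in the solvent model: the geometries are the gas-phase ones; for either member a barrier is the height above the separated molecules.

The barriers in the gas phase are 2.4 kcal/mol for the trifluoroacetyl member and 2.1 kcal/mol for the acetyl member; the gap, 0.3 kcal/mol, is too close to call.

In a conductor-like polarizable continuum model of acetonitrile, the trifluoroacetyl member has a barrier of 7.0 kcal/mol and the acetyl member one of 5.1 kcal/mol; the acetyl member's is the lower by 1.9 kcal/mol.

Between the gas phase and the conductor-like model of acetonitrile the two barriers move by +4.6 kcal/mol (the trifluoroacetyl member) and +3.0 kcal/mol (the acetyl member); the acetyl member's barrier less the trifluoroacetyl member's makes a gap of -0.3 kcal/mol before the change and of -1.9 kcal/mol after, a move of 1.6 kcal/mol.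

Over 133 counted pairs, made of 124 reactions of this class, the sizes of the moves have these medians: 4.8 kcal/mol for a barrier, 1.0 kcal/mol for a gap; for eight of ten gaps the move is 1.9 kcal/mol or less; where the gap is called in the gas phase, in 78 pairs, the order holds in the conductor-like model of acetonitrile in 51, turns in 3 and is too close to call in 24; this pair is among those counted.

For a further pair of this class, the estimate of the gap in the conductor-like model of acetonitrile is the gap in the gas phase, to within 1.9 kcal/mol in eight cases of ten; the barriers themselves move at least twice as far: 4.8 kcal/mol in the median against 1.0 kcal/mol; these numbers leave aside how near the continuum model comes to the truth.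

The gap of this pair moves by 1.6 kcal/mol, which lies within the 1.9 kcal/mol that covers eight cases of ten; and an order that cannot be called in the gas phase is called in the conductor-like model of acetonitrile: the lower barrier is the acetyl member's.

How often such an estimate holds was counted on some computed cases of the class; for further cases it may hold less often.

With the geometries unchanged, a better level, ωB97M-V/def2-TZVP, gives gas-phase barriers of 10.1 kcal/mol for the trifluoroacetyl member and 9.1 kcal/mol for the acetyl member.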